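Begin with the drawing: `c1c([c:2]([O-:9])c(C(C)(C)C)cc1-c1onc(CNC)n1)C(C)(C)C.[CH3:3][Br:5]>>c1(cc(cc([c:2]1[O:9][CH3:3])C(C)(C)C)-c1onc(n1)CNC)C(C)(C)C.[Br-:5]`. On the left, O9 bears the negative charge and stands on C2 of a benzene ring, and each ring carbon next to C2 carries a tert-butyl group. C3 is a methyl carbon bonded to Br5. Comparing the two sides, O9-C3 forms and C3-Br5 breaks.

In kind, the step is a halide displacement at carbon by an aryloxide.

What has to be known about this step? How high is its barrier, and what exactly does that word refer to, given that one saddle point can be quoted as several numbers? Any value needs its terms, and they come ahead of the value: the measure is gas-phase electronic energy, from the isolated molecules, where nothing else is named. The neural network potential OrbMol v2 yielded both energies and geometries. On those terms the step carries a barrier of 13.7 kcal/mol above the separate molecules, in electronic energy. One starting conformer underlies the barrier.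

Is bare electronic energy the right quantity to quote, though? What happens once the vibrations are brought in? For that kind of energy, the calculation gives a barrier of 26.2 kcal/mol above the separate molecules, in free energy (298 K, 1 atm, low modes after Grimme). The treatment named there places each vibration's entropy between that of a harmonic oscillator and that of a free rotor, closer to the rotor the softer the vibration, while zero-point energy and enthalpy stay harmonic. The barrier counted from the isolated molecules grows by 12.5 kcal/mol once free energy replaces electronic energy.

A sceptic then asks about the zero of the count. What if the substrate and the bromomethane are taken as one unit? The step then shows a barrier of 22.0 kcal/mol above the complex of the two partners, in electronic energy. The electronic barrier is 8.3 kcal/mol higher from the partners' complex than from the separate molecules. With that same zero, the other kind of energy brings a barrier of 24.4 kcal/mol above the partners' complex, in free energy. The potential stands in for ωB97M-V in def2-TZVPD.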